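`[OH:7][CH3:8].C/[CH:5]=[CH:6]\N`

Four bonds carry the change. H8-C6 forms and H7-C5 forms, while C8-H8 breaks and O7-H7 breaks. The whole reaction is `[OH:7][CH3:8].C/[CH:5]=[CH:6]\N>>[O:7]=[CH2:8].C[CH2:5][CH2:6]N`.

Where do the two hydrogens come from? Both leave one molecule, `[OH:7][CH3:8]`. H7 sits on the oxygen O7, and H8 sits on the neighbouring carbon C8. Once both are gone, C8-O7 rises to a double bond, and what remains is `C=O`.

Where do they go? The receiving molecule is `C/[CH:5]=[CH:6]\N`, whose double bond joins C5 and C6. C5 bears the methyl group and C6 bears the amino group. H7 goes to C5 and H8 goes to C6. C6-C5 drops to a single bond, and the product is `CCCN`.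

What shape do the reacting atoms take at the saddle point? Going round from H7 through O7, C8, H8, C6 and C5 and back to H7, the reacting atoms form a ring of six atoms at the transition state.

At which level was this saddle point found? The saddle point and the minima on both sides of it were optimised at B3LYP-D3(BJ)/def2-SVP in the gas phase. Every other level enters as a single point on those same structures.

What convention do the energies obey? Here energies are given in electronic energy at B3LYP-D3(BJ)/def2-SVP in the gas phase, unless something else is named, and a barrier is counted from the separated molecules.

Three things are open. What does the dispersion term do to the height of the barrier? What does going to each of the two other levels do to it? And where does the barrier stand at each level in the end?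

The dispersion term is taken up at the start of the series: at B3LYP-D3(BJ)/def2-SVP, in electronic energy, the D3(BJ) dispersion term lowers the barrier, counted from the separated molecules, by 4.5 kcal/mol.

Next comes the step away from the geometry's own level. In electronic energy in the gas phase, the change from B3LYP-D3(BJ)/def2-SVP to M06-2X/def2-TZVP//B3LYP-D3(BJ)/def2-SVP raises the barrier, counted from the separated molecules, by 11.6 kcal/mol.

The remaining level is treated in the same way. In electronic energy in the gas phase, the change from B3LYP-D3(BJ)/def2-SVP to ωB97M-V/def2-TZVP//B3LYP-D3(BJ)/def2-SVP raises the barrier, counted from the separated molecules, by 10.5 kcal/mol.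

How high is the barrier itself at each of these levels? Over the whole series, the barrier in electronic energy above the separated molecules in the gas phase, always with the saddle point and the minima on both sides as optimised at B3LYP-D3(BJ)/def2-SVP, comes to 27.8 kcal/mol at B3LYP-D3(BJ)/def2-SVP, 32.3 kcal/mol at B3LYP/def2-SVP, 39.4 kcal/mol at M06-2X/def2-TZVP and 38.3 kcal/mol at ωB97M-V/def2-TZVP.

How do the two sides of the reaction compare in energy? With the dispersion term left out, the calculation finds a -2.1 kcal/mol reaction energy in electronic energy between the separate, relaxed molecules of the two sides at B3LYP/def2-SVP//B3LYP-D3(BJ)/def2-SVP in the gas phase. With it included there is a -2.7 kcal/mol reaction energy in electronic energy between the separate, relaxed molecules of the two sides at B3LYP-D3(BJ)/def2-SVP in the gas phase. The single points on the same structures yield a -0.4 kcal/mol reaction energy in electronic energy between the separate, relaxed molecules of the two sides at M06-2X/def2-TZVP//B3LYP-D3(BJ)/def2-SVP in the gas phase. The series closes with a -2.4 kcal/mol reaction energy in electronic energy between the separate, relaxed molecules of the two sides at ωB97M-V/def2-TZVP//B3LYP-D3(BJ)/def2-SVP in the gas phase.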